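Four bonds to hydrogen change in `COC[CH2:9][OH:1].C/[N:7]=[CH:2]/c1ccoc1>>COC[CH:9]=[O:1].C[NH:7][CH2:2]c1ccoc1`: H9-C2 and H1-N7 form, H9-C9 and O1-H1 break. As drawn, from left to right, this step is an uncatalysed transfer of two hydrogens from an alcohol to an imine.

I read the atoms off the drawing. H9 is on C9 of the alcohol, and H1 is on O1. C2 and N7 are the two ends of the imine double bond. N7 carries a methyl group. C2 carries a ring of five atoms, one of them oxygen. H9 goes to C2 and H1 goes to N7. C9-O1 rises to a double bond. C2-N7 drops to a single bond. So the alcohol ends as an aldehyde and the imine ends as an amine.

Drawings give me no energy, so I turn to the calculation. The saddle point and the minima on both sides were optimised at B3LYP-D3(BJ)/def2-SVP in the gas phase. Every other level is a single point on those geometries. How high is the barrier at the geometry's own level? What does each other level give for this saddle point? How far does each of those numbers lie from the first? Unless the sentence names something else, read every energy as electronic energy at B3LYP-D3(BJ)/def2-SVP in the gas phase and every barrier as measured from the separated molecules. The geometry's own level gives a 22.1 kcal/mol barrier above the separated molecules, in electronic energy at B3LYP-D3(BJ)/def2-SVP in the gas phase.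

Now I keep the structures and change the level. I take the levels by name: the one that begins like the geometry's own, then the two that begin differently. The calculation puts this saddle point at a 30.9 kcal/mol barrier above the separated molecules, in electronic energy at B3LYP/6-31G(d)//B3LYP-D3(BJ)/def2-SVP in the gas phase. Then comes a 25.1 kcal/mol barrier above the separated molecules, in electronic energy at PBE0-D3(BJ)/def2-TZVP//B3LYP-D3(BJ)/def2-SVP in the gas phase. The remaining level has a 29.4 kcal/mol barrier above the separated molecules, in electronic energy at ωB97X-D/6-311+G(d,p)//B3LYP-D3(BJ)/def2-SVP in the gas phase.

Now the two ends of the step, aldehyde and amine against alcohol and imine. I begin at the geometry's own level, with a reaction energy that comes to 2.8 kcal/mol between the separate, relaxed molecules of the two sides, in electronic energy at B3LYP-D3(BJ)/def2-SVP in the gas phase. In the same order as before, the next entry is a reaction energy that comes to 3.3 kcal/mol between the separate, relaxed molecules of the two sides, in electronic energy at B3LYP/6-31G(d)//B3LYP-D3(BJ)/def2-SVP in the gas phase. Then I have a reaction energy that comes to 3.7 kcal/mol between the separate, relaxed molecules of the two sides, in electronic energy at PBE0-D3(BJ)/def2-TZVP//B3LYP-D3(BJ)/def2-SVP in the gas phase. The calculation closes the set with a reaction energy that comes to 2.2 kcal/mol between the separate, relaxed molecules of the two sides, in electronic energy at ωB97X-D/6-311+G(d,p)//B3LYP-D3(BJ)/def2-SVP in the gas phase.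

Back to the barrier. How far does each level stand from the geometry's own? I keep the same order. From B3LYP-D3(BJ)/def2-SVP to B3LYP/6-31G(d)//B3LYP-D3(BJ)/def2-SVP the barrier, counted from the separated molecules, rises by 8.8 kcal/mol; both barriers are in electronic energy in the gas phase. For the next level, from B3LYP-D3(BJ)/def2-SVP to PBE0-D3(BJ)/def2-TZVP//B3LYP-D3(BJ)/def2-SVP the barrier, counted from the separated molecules, rises by 3.0 kcal/mol; both barriers are in electronic energy in the gas phase. And for the remaining one, from B3LYP-D3(BJ)/def2-SVP to ωB97X-D/6-311+G(d,p)//B3LYP-D3(BJ)/def2-SVP the barrier, counted from the separated molecules, rises by 7.3 kcal/mol; both barriers are in electronic energy in the gas phase.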